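The question: which numbers can stand as the barrier of one saddle point in this reaction, `c1ccccc1C#Cc1c[n:4]c2c(n1)c(nc(n2)N)O.[CH3:7][Br:5]>>n1c(c2nc(c[n+:4](c2nc1N)[CH3:7])C#Cc1ccccc1)O.[Br-:5]`?

N4 is a ring nitrogen that carries no substituent. It is bonded to a ring carbon bearing hydrogen and to a ring-fusion carbon. The neighbouring ring carbon on the hydrogen-bearing side holds the phenylethynyl group, while the amino and hydroxyl groups sit on the other ring. C7 is a methyl carbon bonded to Br5. In the product N4 is bonded to C7 and carries a formal positive charge, and Br5 stands apart with a formal negative charge. N4-C7 forms and C7-Br5 breaks.

The drawing shows a displacement of halide from an alkyl halide by a pyridine-type ring nitrogen.

How large is the barrier? What happens to the number when the kind of energy changes? Which zero does the count use?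

For the energies, counting starts at the isolated molecules, with gas-phase electronic energy, save where noted.

The source of both geometries and energies is OrbMol v2, which is a neural network potential.

The calculation gives a barrier of 29.9 kcal/mol in electronic energy above the isolated molecules. The barrier comes from one initial conformer.

The next kind of energy on hand is free energy. The treatment of low modes after Grimme places each vibration's entropy between that of a harmonic oscillator and that of a free rotor, and the softer the vibration, the closer to the rotor, while zero-point energy and enthalpy stay harmonic. With this treatment the same saddle point has a barrier of 42.6 kcal/mol in free energy (low modes after Grimme, at 298 K and 1 atm) above the isolated molecules. The barrier from the isolated molecules grows by 12.7 kcal/mol when free energy is used instead of electronic energy.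

Now the zero of the count, since two partners offer two of them. In electronic energy, the saddle point also stands at a barrier of 36.1 kcal/mol in electronic energy above the complex of the two partners. From the complex of the two partners the electronic barrier is 6.2 kcal/mol higher than from the separated molecules. The counterpart in free energy is a barrier of 37.2 kcal/mol in free energy above the complex of the two partners. The potential approximates ωB97M-V/def2-TZVPD.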